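Let us stay at the board for a moment with `N/[O+]=[C:9](/N)[O:2][O-:1]>>NO[C:9]1(N)[O:1][O:2]1`. Seeing these structures, the forecaster thought of a charge-separated chain that should simply fold up on itself. The forecaster pictured the negatively charged terminal oxygen O1 swinging onto C9, and it reasoned that C9 would be short of electrons next to the positively charged oxygen. To the forecaster, nucleophile and electrophile should therefore suit each other, and the closure was expected to be easy. The forecaster argued that two things would keep the barrier from vanishing. One was the cost that it expected from making so small a ring. The other was the amino group on C9, which the forecaster thought would lose its conjugation with the carbon-oxygen double bond on closure. On the geometry, the forecaster reasoned that a step running strongly down in energy from a charge-separated start should reach its saddle point before the midpoint of bond formation. It expected the new bond still to be long there, and the transition state was guessed to be early.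

Now we read the drawing for ourselves. In the reactant `N/[O+]=[C:9](/N)[O:2][O-:1]` the atom O1 carries the formal negative charge and is attached only to O2. O2 in turn is attached to C9. C9 also bears an amino group and the double bond to the cationic oxygen, which carries a second amino group. In the product `NO[C:9]1(N)[O:1][O:2]1` both formal charges are gone, and C9, O1 and O2 make a three-membered ring as drawn. One bond forms, C9-O1, and nothing breaks. The reacting atoms at the saddle point make a ring of three atoms.

What does the motion look like? We find that along the path the bonds change in one stage. The saddle point has a single imaginary frequency of 192i cm-1. The question that comes next at the board is the distance across the closing ring. The optimised saddle point has C9-O1 measuring 2.11 Å at the transition state, while the closed ring shows C9-O1 measuring 1.40 Å at the product end of the path. On that distance, the blind forecast of 2.00 Å for C9-O1 at the transition state came out 0.11 Å too short, which counts as a hit.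

How much bonding is there at that separation? A word on conventions: charges are IAO charges and bond orders are Wiberg bond orders in the IAO basis, at B3LYP-D3(BJ)/def2-SVP. The analysis yields a bond order of 0.13 for C9-O1 at the transition state and a bond order of 1.22 for C9-O2. Put as progress, C9-O1 has made 7% of its change in bond order. The blind forecast that the transition state would be early holds: the saddle point is early.

We can also follow the charges on the two atoms that meet. On the oxygen we have a charge of -0.49 e on O1 at the reactant end of the path and then a charge of -0.49 e on O1 at the transition state. On the carbon there is a charge of 0.59 e on C9 at the reactant end of the path, and beside it a charge of 0.63 e on C9 at the transition state.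

That leaves the energies, and here we fix our convention: unless something else is named, an energy here is an electronic energy at ωB97M-V/def2-TZVP on geometries from B3LYP-D3(BJ)/def2-SVP in the gas phase, and a barrier is counted from the minimum at the reactant end of the path. Across the whole step, the calculation finds a reaction energy in electronic energy between the minima at the two ends of the path at ωB97M-V/def2-TZVP//B3LYP-D3(BJ)/def2-SVP in the gas phase that comes to -16.8 kcal/mol. For the height of the saddle point we have three functionals to look at. At the level of the geometry itself we get a 3.3 kcal/mol barrier in electronic energy above the minimum at the reactant end of the path at B3LYP-D3(BJ)/def2-SVP in the gas phase. A second functional on the same geometries gives a 3.7 kcal/mol barrier in electronic energy above the minimum at the reactant end of the path at M06-2X/def2-TZVP//B3LYP-D3(BJ)/def2-SVP in the gas phase. Our reference result is a 2.8 kcal/mol barrier in electronic energy above the minimum at the reactant end of the path at ωB97M-V/def2-TZVP//B3LYP-D3(BJ)/def2-SVP in the gas phase. As to this height, the blind forecast of 8.0 kcal/mol for the barrier in electronic energy above the minimum at the reactant end of the path at ωB97M-V/def2-TZVP//B3LYP-D3(BJ)/def2-SVP in the gas phase came out 5.2 kcal/mol too high.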